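Two bonds to keep track of in `CS[C:3](=[S:7])[O:5][c:9]1ccc(OC(C)=O)cc1>>CS[C:3]([S:7][c:9]1ccc(OC(C)=O)cc1)=[O:5]`: C9-S7 has to be made and C9-O5 has to be broken. As drawn, from left to right, this step is a 1,3 shift of an aryl group from oxygen to sulfur in O-aryl thiono compounds.

Start with the reactant, a neutral molecule with no formal charges drawn. C3 carries three heteroatoms: an unlabelled sulfur bearing a methyl group, S7 through a double bond, and O5 through a single bond. S7 is a terminal sulfur, bonded to C3 alone. O5 is a bridging oxygen, with C3 on one side and C9 on the other. C9 is a carbon of a benzene ring and bears no hydrogen: its neighbours are two ring carbons and O5. The ring has one other substituent, an acetoxy group, on the carbon para to C9. Read along the labels, the reacting chain runs S7, C3, O5, C9, with S7 and C9 unbonded in the reactant.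

The product is an isomer of the reactant. The new bond joins C9 to S7, and S7 now bridges C9 and C3. O5 is a carbonyl oxygen, bonded to C3 alone: O5-C3 rises to a double bond, and C3-S7 drops to a single bond. C3 now bears O5 and two sulfur atoms, one with the methyl group and one with the aryl group.

Both barriers are electronic energies in the gas phase, counted from the reactant at its lowest located minimum, on geometries from B3LYP-D3(BJ)/def2-SVP. This step's barrier is 45.1 kcal/mol at M06-2X/def2-TZVP and 42.6 kcal/mol at ωB97M-V/def2-TZVP: it moves by -2.5 kcal/mol. The median move among 253 steps of its class computed alike is -2.6 kcal/mol; eight of ten of those steps lie between -2.8 kcal/mol and -2.4 kcal/mol: this step lies inside that span. For a next step computed alike expect the barrier at ωB97M-V/def2-TZVP within 0.2 kcal/mol of its barrier at M06-2X/def2-TZVP plus the class's median: eight of ten or more of the counted steps lay inside. If nothing is added, this step's barrier at M06-2X/def2-TZVP is 2.5 kcal/mol off the one at ωB97M-V/def2-TZVP; the median puts the sum at 42.5 kcal/mol, a distance of 0.1 kcal/mol: within the allowance. This step is one of the 253 steps counted.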